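Start with the drawn structures. The first partner, `C=C/C=C/[c:1]1[cH:7][cH:4][cH:8]o1`, is a furan, a ring of five atoms, that carries a butadienyl chain on C1, the carbon next to the ring oxygen. On the other side of that oxygen sits C8, which bears only a hydrogen, and C4 and C7 are the two remaining ring carbons. The second partner, `C=C[CH:3]=[O:2]`, is an aldehyde whose carbonyl carbon C3 carries a vinyl group; O2 is the carbonyl oxygen.

In the labelled reaction `C=C/C=C/[c:1]1o[cH:8][cH:4][cH:7]1.C=C[CH:3]=[O:2]>>C=C/C=C/[C@@:1]12O[C@@H:8]([CH:4]=[CH:7]1)[C@H:3](C=C)[O:2]2` it is the carbonyl group that adds across the furan, while the vinyl group and the butadienyl chain stay as drawn. Two bonds form: C8-C3 is a new bond and C1-O2 is a new bond. Inside the old furan, C8-C4 drops to a single bond and C7-C1 drops to a single bond, while C4-C7 rises to a double bond. The carbonyl bond C3-O2 drops to a single bond. The product `C=C/C=C/[C@:1]12[CH:7]=[CH:4][C@H:8](O1)[C@H:3](C=C)[O:2]2` is bicyclic, with C1 now bound to two oxygens and still holding its chain. At the saddle point the reacting atoms form a ring of six atoms, and the approach is exo.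

The saddle point and the minima on both sides were optimised at B3LYP-D3(BJ)/def2-SVP; every other level is a single point on those structures. How high is the climb from the two separate partners? And how does that figure differ when the energy is taken at each of the other four levels?

A word on conventions: what follows is electronic energy at B3LYP-D3(BJ)/def2-SVP in the gas phase wherever nothing else is named, with each barrier counted from the separated molecules.

The shifts come before the barriers, beginning with the two levels that share the Pople basis. Going from B3LYP-D3(BJ)/def2-SVP to B3LYP/6-31G(d)//B3LYP-D3(BJ)/def2-SVP, in electronic energy in the gas phase, raises the barrier, counted from the separated molecules, by 5.2 kcal/mol. With the correction term kept in the name, going from B3LYP-D3(BJ)/def2-SVP to B3LYP-D3(BJ)/6-31G(d)//B3LYP-D3(BJ)/def2-SVP, in electronic energy in the gas phase, lowers the barrier, counted from the separated molecules, by 1.4 kcal/mol.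

Next the two levels with the triple-zeta basis. Going from B3LYP-D3(BJ)/def2-SVP to ωB97M-V/def2-TZVP//B3LYP-D3(BJ)/def2-SVP, in electronic energy in the gas phase, lowers the barrier, counted from the separated molecules, by 1.4 kcal/mol. For the remaining one, going from B3LYP-D3(BJ)/def2-SVP to ωB97X-D/def2-TZVP//B3LYP-D3(BJ)/def2-SVP, in electronic energy in the gas phase, raises the barrier, counted from the separated molecules, by 2.2 kcal/mol.

Now the barriers themselves, in the same order: keeping the structures of the saddle point and of the minima on both sides as B3LYP-D3(BJ)/def2-SVP gave them, the barrier in electronic energy above the separated molecules in the gas phase is 28.0 kcal/mol at B3LYP-D3(BJ)/def2-SVP, 33.2 kcal/mol at B3LYP/6-31G(d), 26.6 kcal/mol at B3LYP-D3(BJ)/6-31G(d), 26.6 kcal/mol at ωB97M-V/def2-TZVP and 30.2 kcal/mol at ωB97X-D/def2-TZVP.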